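Which bonds change in `c1cncc([C@H:8]([CH:9]=[CH2:1])[O:2][C:5]#[N:6])c1>>c1cncc(/[CH:8]=[CH:9]\[CH2:1][N:6]=[C:5]=[O:2])c1`, and how high is the barrier of this step?

The reactant `[CH2:1]=[CH:9][C@H:8]([O:2][C:5]#[N:6])c1cccnc1` has three groups on one carbon, C8, beside its hydrogen: a pyridine ring, joined meta to the ring nitrogen; a vinyl group made of C9 and C1; and the oxygen O2 of a cyanate group. O2 links C8 to C5, and C5 carries N6 through a triple bond. C1 is the methylene end of the vinyl group, and C8 is a stereocentre. The step drawn here, read from left to right, is a [3,3]-sigmatropic rearrangement of an allylic cyanate or thiocyanate to an isocyanate or isothiocyanate.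

The reacting atoms make up a chain that runs N6, C5, O2, C8, C9, C1, with N6 and C1 at its two ends. At the saddle point these atoms form a ring of six atoms. N6-C1 forms, a new bond between the nitrogen of the cyanate group and the methylene end of the vinyl group. O2-C8 breaks, and the oxygen leaves the carbon that bears the pyridine ring. C5-O2 rises to a double bond, while N6-C5 goes from a triple bond to a double bond. C8-C9 rises to a double bond, and C9-C1 drops to a single bond. No hydrogen moves: C1 keeps two, and C8 and C9 keep one each. The pyridine ring has the same bonds on both sides of the reaction.

The product `[O:2]=[C:5]=[N:6][CH2:1]/[CH:9]=[CH:8]\c1cccnc1` is an isomer of the reactant. It bears a new isocyanate group on C1, now a methylene carbon between N6 and C9. Its new alkene is drawn cis, with the pyridine ring on C8 and C1 on C9 on the same side, and the stereocentre at C8 is gone.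

Both barriers are electronic energies in the gas phase, counted from the reactant at its lowest located minimum, on geometries from B3LYP-D3(BJ)/def2-SVP. From M06-2X/def2-TZVP to ωB97M-V/def2-TZVP this step's barrier goes from 19.8 kcal/mol to 17.9 kcal/mol: by -1.9 kcal/mol. Among the 165 steps of its class computed alike the median move is -2.2 kcal/mol; between -2.8 kcal/mol and -1.1 kcal/mol lie eight of ten: this step lies inside that span. The barrier at M06-2X/def2-TZVP with the class's median added came within 1.1 kcal/mol of the barrier at ωB97M-V/def2-TZVP in eight of ten or more of these steps: allow for as much on a next step of the class. This step's own sum, 17.6 kcal/mol, misses its barrier at ωB97M-V/def2-TZVP by 0.3 kcal/mol: within the allowance.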